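`Br[C:4]#[N+:7][O-:6].COC[CH:9]=[S:5]`

Exam question: what does exchanging the bromine on C4 of `[O-][N+]#CBr` for a cyano group, as in `N#CC#[N+][O-]`, do to the barrier and the transition state of the addition to `COCC=S`?

Two bonds have to be made in `Br[C:4]#[N+:7][O-:6].COC[CH:9]=[S:5]>>COC[C@H:9]1[O:6][N:7]=[C:4](Br)[S:5]1`, C4-S5 and O6-C9, and no bond breaks outright: S5-C9 drops to a single bond, and C4-N7 goes from a triple to a double bond. The two new bonds close a ring of five atoms, C4, S5, C9, O6 and N7. The group that varies sits directly on C4, an atom that gains a bond; it is bromine in one member and the cyano group in the other. The partner that supplies S5 and C9 is the same in both members. How high is the barrier in each member? Does the distance C4-S5 at the transition state differ between them, and does O6-C9? Where does each step end?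

For the energies, unless something else is named, an energy here is an electronic energy at ωB97M-V/def2-TZVP on geometries from B3LYP-D3(BJ)/def2-SVP in the gas phase and a barrier is counted from the separated molecules. In the calculation, going from the cyano member to the bromo member lowers the barrier in electronic energy above the separated molecules at ωB97M-V/def2-TZVP//B3LYP-D3(BJ)/def2-SVP in the gas phase by 4.0 kcal/mol, from 5.9 kcal/mol to 1.9 kcal/mol. The method behind the geometries has its own pair of energies: the barrier in electronic energy above the separated molecules at B3LYP-D3(BJ)/def2-SVP in the gas phase for the bromo member, -2.0 kcal/mol, is lower than that for the cyano member, 3.1 kcal/mol.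

Now the transition states. The bond to look at is C4-S5, the new bond at the atom that carries the group. C4-S5 at the transition state of the bromo member, 2.52 Å, is longer than that bond at the transition state of the cyano member, 2.45 Å. For the remaining comparisons, bond orders are Wiberg bond orders in the IAO basis, at B3LYP-D3(BJ)/def2-SVP. O6-C9 is the other new bond, and the questions about it are its length and how evenly the two new bonds change. Across these quantities, the two members are about the same in the O6-C9 distance, the mean share of their change in bond order that the two forming bonds have made and the synchronicity, all at the transition state. Along the path, the transition state is early in both members.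

Each step ends at its ring, `COC[C@H]1ON=C(Br)S1` for the bromo member and `COC[C@@H]1ON=C(C#N)S1` for the cyano member. For these two endpoints, the reaction energy in electronic energy between the separate, relaxed molecules of the two sides at ωB97M-V/def2-TZVP//B3LYP-D3(BJ)/def2-SVP in the gas phase for the cyano member, -50.5 kcal/mol, is higher than that for the bromo member, -56.1 kcal/mol.

And how does the C4-S5 distance at the transition state go with the barrier in this pair?

In this pair the lower barrier in electronic energy above the separated molecules at ωB97M-V/def2-TZVP//B3LYP-D3(BJ)/def2-SVP in the gas phase goes with the longer C4-S5 distance at the transition state.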